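Which groups sit at the reacting atoms of `[N-:1]=[N+:4]=[O:7].c1cc(C[C:6]#[CH:3])co1>>c1cc(C[c:6]2[o:7][n:4][n:1][cH:3]2)co1`?

The step drawn here, read from left to right, is a 1,3-dipolar cycloaddition of nitrous oxide to an alkyne.

What stands on the left? Two molecules. One is nitrous oxide, a chain of three atoms: N1 at one end with a formal minus charge, N4 in the middle with a formal plus charge, and O7 at the other end. The other is an alkyne, its triple bond between C3 and C6.

What does the alkyne carry? C3 is its terminal carbon and bears one hydrogen. C6 bears a methylene group, and that methylene links the alkyne to a furan ring, at a ring carbon that has no bond to the furan oxygen.

What stands on the right? One molecule, with a new five-membered ring of two carbons, two nitrogens and one oxygen, drawn with no formal charges.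

Which bonds are new? Two bonds form. O7-C6 joins the oxygen end of nitrous oxide to the alkyne carbon that bears the methylene, and N1-C3 joins the nitrogen end to the alkyne carbon that bears the hydrogen.

Which bonds are gone? The drawing shows none lost outright. O7-N4 and N4-N1 are double bonds on the left and C6-C3 is the triple bond there; on the right these atom pairs are still joined, as bonds of the new ring.

Everything here is at B3LYP-D3(BJ)/def2-SVP in the gas phase, the geometries and harmonic frequencies too; the two reaction energies told here are taken between the separate, relaxed molecules of the two sides, as the product side's energy less the reactant side's; throughout this class two molecules become one; each species counts as an ideal gas at 1 atm, 298.15 K; what is called the entropy term is minus the temperature times the change of entropy: plus where entropy is lost, minus where it is gained.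

This step's reaction energy is -47.3 kcal/mol in electronic energy and -32.4 kcal/mol in free energy: a correction of +14.9 kcal/mol.

+12.5 kcal/mol is the entropy term by itself: two freely moving molecules have become one, which trades translation and rotation for vibration; the remaining +2.4 kcal/mol of the correction comes from zero-point energy and thermal enthalpy.

For the 30,148 computed steps of whatever class in which two molecules become one, the largest with 28 non-hydrogen atoms, the corrections have their median at +18.1 kcal/mol; +16.0 kcal/mol to +19.8 kcal/mol holds four in five; without a class to go by, the rule by the count of molecules gives the estimate: the electronic reaction energy plus 18.1 kcal/mol, with a margin of 2.1 kcal/mol. That margin comes from the classes counted, most of them cycloadditions, and does not hold for every class: many steps that join two molecules add only about 15 kcal/mol.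

+15.0 kcal/mol is the median correction of 119 counted steps of this one class; four in five of them lie from +14.5 kcal/mol to +16.3 kcal/mol; the step told here stands inside that range.

The class's own rule puts the reaction energy in free energy of a further step of the class at its electronic reaction energy plus 15.0 kcal/mol, margin 1.3 kcal/mol, which is that range's greatest distance from the median and holds at least four in five of the counted corrections; a margin here is on the correction alone, not on the reaction energy's own accuracy.

Here the rule by the count of molecules yields -29.2 kcal/mol and the calculation -32.4 kcal/mol: a gap of 3.2 kcal/mol, outside that rule's margin of 2.1 kcal/mol.

By the class's median, -47.3 kcal/mol plus 15.0 kcal/mol, the estimate for this step is -32.3 kcal/mol: a gap of 0.1 kcal/mol to the computed -32.4 kcal/mol, inside the class's margin of 1.3 kcal/mol; the nearer estimate is the class's.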